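Student: when an aldimine meets a cumulated imine and a three-membered ring comes out, what happens on the way, and how high is the barrier?

Let us begin with what the drawings show. The first partner is `[H]/N=[CH:2]\C`. Its carbon C2 carries a methyl group, the hydrogen H2, and a double bond to an imino nitrogen. The second partner is `N=[C:4]=[C:9]=[CH2:1]`, a chain of three carbons with cumulated double bonds. C1 is its methylene end, C9 is the middle carbon, and C4 bears the terminal imino nitrogen. The product is `[H]/N=[C:4]1/[CH:9](/[C:2](C)=N/[H])[CH2:1]1`, in which C1, C9 and C4 make up a three-membered ring. To get there, C1-C4 forms, C2-C9 forms and H2-C9 forms, while C2-H2 breaks. In the drawings, C1-C9 drops to a single bond and C4-C9 drops to a single bond as well. Taken as a whole, C9 ends up placed between C2 and H2.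

What would one expect from the structures alone? The forecaster reasoned that the chain must bring its two end carbons into contact to close the ring. It thought that this closure would leave the middle carbon carbene-like, and that only then could this carbon reach for C2 and H2. The ring closure was therefore expected to come before the hydrogen transfer. The forecaster pictured two phases through a single saddle point, with the ring closure expected to open the path and the insertion into the carbon-hydrogen bond expected to complete it. With so many changes placed behind the ring closure, the transition state should sit late. The forecaster judged that neither partner would make this easy, that the rigid chain would cost much to deform, and that H2 would be neither acidic nor hydridic. It expected a very high barrier, above that of ordinary cycloadditions.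

Now we walk along the computed path. Two conventions are needed beforehand. On energies, energies are given in electronic energy at B3LYP-D3(BJ)/def2-SVP in the gas phase, unless something else is named, and a barrier is counted from the complex of the two partners. On bonding, the bond orders are of Wiberg's kind, in the IAO basis and the charges are IAO charges.

At a point near the reactant end, look at all four bonds and ask which of them has taken on bonding character: 25% into the stretch of the path in which the bonds change, the electronic energy at B3LYP-D3(BJ)/def2-SVP in the gas phase stands at 35.8 kcal/mol above the complex of the two partners; C1-C4 is 2.39 Å long (bond order 0.05), H2-C9 is 2.10 Å long (0.00), C2-C9 is 1.67 Å long (0.73), C2-H2 is 1.12 Å long (0.88). As for the sequence of the two carbon-carbon bonds, along the path C1-C4 lags behind C2-C9. The forecast that the ring would close before C9 reached for C2 therefore does not hold. The hydrogen is the next thing to ask about, and here along the path C2-C9 changes before H2-C9. The two bonds that H2 takes part in can be asked about as a pair: along the path C2-H2 and H2-C9 change together.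

Where is the top of the path? In the calculation, the transition state lies at 68% of the stretch of the path in which the bonds change. The saddle point corresponds to a barrier in electronic energy above the complex of the two partners at B3LYP-D3(BJ)/def2-SVP in the gas phase that comes to 61.2 kcal/mol. A single-point energy on the same geometry yields a barrier in electronic energy above the complex of the two partners at ωB97M-V/def2-TZVP//B3LYP-D3(BJ)/def2-SVP in the gas phase that comes to 64.9 kcal/mol. On the height, the blind forecast of 45.0 kcal/mol for the barrier in electronic energy above the complex of the two partners at B3LYP-D3(BJ)/def2-SVP in the gas phase was 16.2 kcal/mol too low.

Just past the top, watch where H2 stands between C2 and C9, and how the ends of the chain stand to one another: 74% into the stretch of the path in which the bonds change, the electronic energy at B3LYP-D3(BJ)/def2-SVP in the gas phase stands at 52.1 kcal/mol above the complex of the two partners; C1-C4 is 2.12 Å long (bond order 0.51), H2-C9 is 1.30 Å long (0.58), C2-C9 is 1.51 Å long (0.90), C2-H2 is 1.51 Å long (0.19).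

That leaves three matters to settle. The blind forecast that the path would run in two stages holds: the path runs in two stages through a single transition state, with no minimum between them. Concerning the place of the saddle point, the forecast that the transition state would be late does not hold: judged by how far the bond changes have come, the transition state is central. Ring closure against hydrogen transfer: the forecast that C1-C4 would change before H2-C9 along the path meets numbers that point both ways: the bond orders put C1-C4 slightly ahead near the reactant end and H2-C9 slightly ahead just past the top, in neither case by enough for a firm call.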